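The step as drawn: `CO/[C:2](=[N:4]\C)[N-:1][N+:9]#[C:5]c1cccc([N+](=O)[O-])c1>>CO[c:2]1[n:4](C)[c:5](-c2cccc([N+](=O)[O-])c2)[n:9][n:1]1`. As drawn, from left to right, this step is a ring closure of an N-imidoyl nitrile imine to a 4H-1,2,4-triazole. One bond has to be made, C5-N4, and no bond has to be broken outright. The reactant is an open chain of five reacting atoms, in the order N4, C2, N1, N9, C5. N1 carries the formal negative charge, and its neighbour N9 carries the formal positive charge. C5 is joined to N9 by a triple bond and bears an aryl group, a phenyl ring with a nitro group meta to C5. C2 is joined to N4 by a double bond and to N1 by a single bond, and it bears a methoxy group through oxygen. N4 carries a methyl group. The two ends of the chain, N4 and C5, are the atoms that meet. When C5-N4 forms, the chain closes to a five-membered ring. Written with localised bonds, the product has a new bonding pattern along the chain: N1-C2 rises to a double bond, C2-N4 drops to a single bond, and C5-N9 drops to a double bond. N1 and N9 carry no formal charge in the product. N4 now lies between C2 and C5 as a ring nitrogen with its methyl group, while N1 and N9 are the two adjacent ring nitrogens. Each barrier stands above the reactant at its lowest located minimum; the structures are the gas-phase ones throughout, and a solvent model is laid on them in single-point calculations; barriers are told in electronic energy, at B3LYP-D3(BJ)/def2-SVP. The barrier of this step is 5.4 kcal/mol in the gas phase, 6.5 kcal/mol in a conductor-like polarizable continuum model of acetonitrile; the shift with the change of medium is +1.1 kcal/mol. Looking at all 65 counted steps of this class, the median of the shifts is +0.9 kcal/mol, and +0.1 kcal/mol to +1.4 kcal/mol is the span of eight in ten; this step is one of the counted; it lies within that span. Should a further step of the class come up, the barrier in the conductor-like model of acetonitrile is estimated as the one in the gas phase plus 0.9 kcal/mol; the margin on that is 0.8 kcal/mol, the span's greatest distance from the median; no error of a continuum model is in that margin, only the spread of the shift; the margin of this class is larger than half of its median shift (0.8 kcal/mol against 0.9 kcal/mol): in eight of ten counted steps the barrier shifts the same way, by +0.1 kcal/mol at one end and +1.4 kcal/mol at the other, so the class gives the direction and not the size. Carried out on this step, the rule gives 5.4 kcal/mol plus 0.9 kcal/mol, that is 6.3 kcal/mol; the barrier computed in the conductor-like model of acetonitrile is 6.5 kcal/mol; the two lie 0.2 kcal/mol apart, inside the margin; without the 0.9 kcal/mol of the rule the gap is 1.1 kcal/mol.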